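The question is which bonds change in `[CH:5]#[N+:7][NH-:6].COC(=O)c1ccc([C:9]#[C:3]C)cc1>>COC(=O)c1ccc(-[c:9]2[cH:5][n:7][nH:6][c:3]2C)cc1`, what the transition state looks like, how high the barrier stands and where the step ends.

C9 carries the aryl ring, which has the ester group in the para position, and C3 carries a methyl group. C5 and N6 each carry one hydrogen, and N7 stands between them. As drawn, from left to right, this step is a 1,3-dipolar cycloaddition of a nitrile imine to an alkyne. Partner A is `[CH:5]#[N+:7][NH-:6]`, which bears C5, N6 and N7, and partner B is `C[C:3]#[C:9]c1ccc(C(=O)OC)cc1`, which bears C3 and C9. Partner A is drawn with a formal positive charge on N7 and a formal negative charge on N6. Two bonds have to form, C5-C9 and N6-C3, and these close a five-membered ring of C5, N7, N6, C3 and C9.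

From the structures one would expect donation from C5 into the triple bond of partner B. The forecaster reasoned that the aryl ring with its ester group would polarize the acceptor orbital towards C3. It reasoned that pairing C5 with C9 should then raise the barrier a little. The forecaster thought the methyl group on C3 would slightly deactivate the triple bond. The small size of partner A should, in the forecaster's view, hold the barrier down. For the geometry, the forecaster expected C5-C9 to be further along than N6-C3, because C5 would be the stronger donor. It also expected C5-C9 to be the shorter of the two forming bonds.

Now the transition state: how long are the two forming bonds there? The optimised structure has lengths of 2.32 Å for C5-C9 and 2.39 Å for N6-C3 at the transition state. The forecast of 2.25 Å for C5-C9 is 0.07 Å shorter than the calculated value and counts as a hit. The forecast of 2.38 Å for N6-C3 is 0.01 Å shorter than the calculated value and counts as a hit. At the other end of the path come a C5-C9 distance of 1.43 Å at the product end of the path and an N6-C3 distance of 1.36 Å.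

A second measure comes in here: the bond orders are of Wiberg's kind, in the IAO basis and the charges are IAO charges, at B3LYP-D3(BJ)/def2-SVP. How far has each forming bond come? The bond order of C5-C9 at the transition state, 0.22, and that of N6-C3, 0.20, are about the same. In terms of progress, C5-C9 has covered 17% of the way to its product bond order at the transition state, and N6-C3 has covered 16% of the way to its product bond order. Turning to the sequence of the two new bonds, the blind forecast that C5-C9 would be further along than N6-C3 at the transition state does not hold: C5-C9 and N6-C3 are about equally far along at the transition state. The calculation adds a synchronicity of 0.95 at the transition state. Among the bonds already drawn, the saddle point carries an N7-N6 bond order of 1.48 at the transition state, a C5-N7 bond order of 2.14 and a C9-C3 bond order of 2.49. Where on the path does this point lie? The transition state is early, and along the path the bonds change in one stage.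

How high is the climb to this point? For all that comes now, unless the sentence names something else, read every energy as electronic energy at ωB97M-V/def2-TZVP on geometries from B3LYP-D3(BJ)/def2-SVP in the gas phase and every barrier as measured from the complex of the two partners. The calculation gives a barrier that comes to 15.1 kcal/mol above the complex of the two partners, in electronic energy at ωB97M-V/def2-TZVP//B3LYP-D3(BJ)/def2-SVP in the gas phase. The blind forecast of 14.0 kcal/mol for the barrier in electronic energy above the complex of the two partners at ωB97M-V/def2-TZVP//B3LYP-D3(BJ)/def2-SVP in the gas phase lies 1.1 kcal/mol under the calculated value and counts as a hit.

What does it cost to bend each partner into shape? The electronic distortion energy of partner B at B3LYP-D3(BJ)/def2-SVP in the gas phase, 8.3 kcal/mol, is smaller than that of partner A, 11.2 kcal/mol. Set against the attraction between the bent partners, the 11.2 kcal/mol of electronic energy to distort partner A, the 8.3 kcal/mol of electronic energy to distort partner B and the electronic interaction energy of -11.3 kcal/mol between them add up to the barrier of 8.2 kcal/mol in electronic energy above the separated molecules at B3LYP-D3(BJ)/def2-SVP in the gas phase.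

Where does the step end? The path closes with a reaction energy that comes to -104.8 kcal/mol between the minima at the two ends of the path, in electronic energy at ωB97M-V/def2-TZVP//B3LYP-D3(BJ)/def2-SVP in the gas phase.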